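The drawing `[cH:7]1[cH:5][n:10][n:6][cH:11][n:9]1.N#CC[CH:1]=[CH2:3]>>N#CC[C@H:1]1[C@@H:11]2[N:6]=[N:10][C@@H:5]([CH:7]=[N:9]2)[CH2:3]1` puts one hydrogen on each ring carbon of the azine, a cyanomethyl group and one hydrogen on C1 of the alkene, and two hydrogens on C3, its methylene end. The step drawn here, read from left to right, is a Diels-Alder reaction of an azine with an alkene. The azine is a triazine, a six-membered ring of three carbons and three nitrogens in the sequence C7, C5, N10, N6, C11, N9. Its reacting carbons, C5 and C11, stand opposite each other in that ring: C11 lies between two nitrogens, N6 and N9, whereas C5 lies between N10 and C7. The alkene is allyl cyanide, with its double bond between C3 and C1. The product side holds one bicyclic molecule with C5 and C11 as bridgeheads, linked by three bridges of two atoms each: N10 and N6, C7 and N9, C3 and C1. Two bonds form, C5-C3 and C11-C1, and no bond breaks. C3-C1 drops to a single bond. N10-N6 rises to a double bond, and C7-N9 does the same. The ring bonds C5-N10, N6-C11, C7-C5 and C11-N9 each drop to a single bond. The product is drawn with a defined configuration at C1, C5 and C11. Reaction energies are differences between the separate, relaxed molecules of the two sides; the comparison is of electronic energies in the gas phase; one set of geometries, optimised at B3LYP-D3(BJ)/def2-SVP, serves both levels. For this step the calculation gives a reaction energy of -8.4 kcal/mol at B3LYP/def2-SVP and of -16.4 kcal/mol at B3LYP-D3(BJ)/def2-SVP, a shift of -8.0 kcal/mol. For this class (586 counted steps), the median shift is -10.4 kcal/mol, with eight of ten between -12.3 kcal/mol and -8.6 kcal/mol; this step, one of those counted, lies over that span. On a further step of the class, its reaction energy at B3LYP/def2-SVP less 10.4 kcal/mol stands for the one at B3LYP-D3(BJ)/def2-SVP; 1.9 kcal/mol is the margin (how far that span reaches from its median); the margin tells how well the one level can stand in for the other in this class, not how accurate either is. Applied to this step, the rule turns -8.4 kcal/mol into -18.8 kcal/mol (less 10.4 kcal/mol); the calculation at B3LYP-D3(BJ)/def2-SVP has -16.4 kcal/mol; the two values lie 2.4 kcal/mol apart, outside the margin.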